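On seeing the structures, the forecaster thought of a carbonyl group slipping into an ester-type carbon-oxygen bond. The two reactants are `[O:8]=[CH2:1]` and `NC[O:7][C:2](=O)O`, and the single product is `NC[O:7][CH2:1][O:8][C:2](=O)O`.

What has to change between these pictures? C1-O7 forms and C2-O8 forms. C2-O7 breaks. The four reacting atoms, C1, O8, C2 and O7, make up a ring of four atoms at the transition state.

How high would the barrier be? The forecaster reasoned that a four-centre exchange of this kind should be costly and poorly matched in orbital terms. It reasoned that O8 would be a weak nucleophile. In the forecaster's view C2 would be a weak electrophile, since three oxygens flank it. The forecaster argued that no proton relay and no catalyst would help, so the barrier should be high. It thought that contacts of the acid hydroxyl or the amino group might take a little off the estimate.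

How long would the two new bonds be at the saddle point? The forecaster judged O7 to be the stronger nucleophile and C1 the stronger electrophile of the two pairs. It therefore expected C1-O7 to be the tighter of the two contacts and C2-O8 to be somewhat more open.

Where would the saddle point stand between the two sides? The forecaster reasoned that both new bonds should be well inside contact distance and well outside a normal single bond. It expected the reaction to release some energy, and it concluded that the transition state should be central.

Bond orders (Wiberg, IAO basis) and IAO charges are ours, at B3LYP-D3(BJ)/def2-SVP on the geometries of the RGD1 data set. The saddle point and the energies are that set's own: electronic energies at B3LYP-D3/TZVP in the gas phase, each side as the set optimised it, each molecule on its own. The set assigned the saddle point to this reaction with a trained classifier, and it reports no path followed from it at a DFT level.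

What does the geometry of the four-membered ring look like? For the bond between the formaldehyde carbon and the alkoxy oxygen, the optimised saddle point has a C1-O7 distance of 1.64 Å at the transition state. On this length: the forecast of 1.75 Å for C1-O7 was 0.11 Å too long, which counts as a hit.

The second new contact joins the carbonyl oxygen to the carbonate carbon, and here the structure shows a C2-O8 distance of 1.89 Å. The forecast of 1.85 Å for C2-O8 was 0.04 Å too short, which counts as a hit. The breaking bond appears with a C2-O7 distance of 1.59 Å.

What is the height of the climb? In the calculation the step has a barrier above the separate reactants that comes to 48.0 kcal/mol. As for the barrier, the blind forecast of 50.0 kcal/mol for the barrier was 2.0 kcal/mol too high, which counts as a hit.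

What about the two sides against each other? The product stands at a reaction energy of -11.3 kcal/mol. The way back then faces a reverse barrier of 59.3 kcal/mol above the product.

How far has each bond come at the saddle point? In terms of bond order, C1-O7 has made 61% of its change in bond order at the transition state, and C2-O8 has made 32% of its change in bond order. For the bond that breaks, C2-O7 has made 41% of its change in bond order. Over the set, on average the three forming and breaking bonds stand at 45% of their change in bond order. Regarding the position of the saddle point, the blind forecast that the transition state would be central holds: the saddle point is central.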